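In `C[Se:5]c1ccoc1.CC(C)[C:7](=[O:6])[O:2][OH:9]>>C[Se@@:5](c1ccoc1)=[O:9].CC(C)[C:7]([OH:6])=[O:2]`, two bonds have to be made, Se5-O9 and H9-O6, and two have to be broken, O9-H9 and O9-O2. As drawn, from left to right, this step is an oxidation of a selenide to the selenoxide by a peracid.

What do the drawn structures say about the atoms involved? Se5 carries a methyl group and a five-membered ring with one ring oxygen. In the other reactant, C7 carries an isopropyl group, is double-bonded to O6 and is singly bonded to O2, and the chain continues through O9 to H9. O9 passes from O2 to Se5, while H9 passes from O9 to O6. C7-O6 drops to a single bond, and O2-C7 rises to a double bond.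

Where do the structures of the path come from? The saddle point and the minima on both sides were optimised at B3LYP-D3(BJ)/def2-SVP. Every other level here is a single point on those structures.

How high is the saddle point at the geometry's own level, and what is the reaction energy there? The setting, unless another is named: electronic energy, B3LYP-D3(BJ)/def2-SVP, the gas phase, with a barrier measured from the complex of the two partners. For the saddle point, the calculation gives a barrier that comes to 11.5 kcal/mol above the complex of the two partners, in electronic energy at B3LYP-D3(BJ)/def2-SVP in the gas phase. The whole step has a reaction energy that comes to -31.9 kcal/mol between the minima at the two ends of the path, in electronic energy at B3LYP-D3(BJ)/def2-SVP in the gas phase.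

What happens to these numbers with another basis set? Two single-point levels keep the functional of the optimisation and differ from it in basis set. The one to take up now yields a barrier that comes to 10.9 kcal/mol above the complex of the two partners, in electronic energy at B3LYP-D3(BJ)/6-31G(d)//B3LYP-D3(BJ)/def2-SVP in the gas phase. Its value for the whole step is a reaction energy that comes to -28.1 kcal/mol between the minima at the two ends of the path, in electronic energy at B3LYP-D3(BJ)/6-31G(d)//B3LYP-D3(BJ)/def2-SVP in the gas phase. With B3LYP-D3(BJ)/def2-SVP as the reference, B3LYP-D3(BJ)/6-31G(d)//B3LYP-D3(BJ)/def2-SVP moves the barrier, counted from the complex of the two partners, by no more than 0.6 kcal/mol, in electronic energy in the gas phase: the two values count as about the same.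

And the other basis set? Here the saddle point has a barrier that comes to 9.1 kcal/mol above the complex of the two partners, in electronic energy at B3LYP-D3(BJ)/def2-TZVP//B3LYP-D3(BJ)/def2-SVP in the gas phase. The step as a whole comes out with a reaction energy that comes to -37.4 kcal/mol between the minima at the two ends of the path, in electronic energy at B3LYP-D3(BJ)/def2-TZVP//B3LYP-D3(BJ)/def2-SVP in the gas phase. With B3LYP-D3(BJ)/def2-SVP as the reference, B3LYP-D3(BJ)/def2-TZVP//B3LYP-D3(BJ)/def2-SVP gives a barrier, counted from the complex of the two partners, that is 2.4 kcal/mol lower, in electronic energy in the gas phase.

What do the two remaining levels give, each with a functional of its own? One of them uses the basis set of the level just treated. Its saddle point has a barrier that comes to 12.5 kcal/mol above the complex of the two partners, in electronic energy at PBE0-D3(BJ)/def2-TZVP//B3LYP-D3(BJ)/def2-SVP in the gas phase. For the whole step it yields a reaction energy that comes to -37.8 kcal/mol between the minima at the two ends of the path, in electronic energy at PBE0-D3(BJ)/def2-TZVP//B3LYP-D3(BJ)/def2-SVP in the gas phase. With B3LYP-D3(BJ)/def2-SVP as the reference, PBE0-D3(BJ)/def2-TZVP//B3LYP-D3(BJ)/def2-SVP moves the barrier, counted from the complex of the two partners, by no more than 1.0 kcal/mol, in electronic energy in the gas phase: the two values count as about the same.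

The last level uses the basis set of the first single point. What does it give for the same saddle point? The calculation has a barrier that comes to 24.5 kcal/mol above the complex of the two partners, in electronic energy at M06-2X/6-31G(d)//B3LYP-D3(BJ)/def2-SVP in the gas phase. The whole step stands at a reaction energy that comes to -25.7 kcal/mol between the minima at the two ends of the path, in electronic energy at M06-2X/6-31G(d)//B3LYP-D3(BJ)/def2-SVP in the gas phase. With B3LYP-D3(BJ)/def2-SVP as the reference, M06-2X/6-31G(d)//B3LYP-D3(BJ)/def2-SVP gives a barrier, counted from the complex of the two partners, that is 13.0 kcal/mol higher, in electronic energy in the gas phase.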